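`C[C:1](C)(/[CH:8]=[CH:2]/c1cccc(F)c1)[S:4][C:6]#[N:3]`

Two methyl groups and a thiocyanate sulfur, S4, sit on C1 in the drawn reaction `C[C:1](C)(/[CH:8]=[CH:2]/c1cccc(F)c1)[S:4][C:6]#[N:3]>>C[C:1](C)=[CH:8][C@@H:2](c1cccc(F)c1)[N:3]=[C:6]=[S:4]`. C2 bears a fluorophenyl ring and is double-bonded to C8, the neighbour of C1. S4 is bonded to C6, which is triple-bonded to N3. Reading across the arrow, the new bond N3-C2 forms and S4-C1 breaks. C1-C8 and S4-C6 rise to double bonds, C6-N3 drops to a double bond, and C8-C2 drops to a single bond. The reacting atoms form a ring of six atoms at the transition state.

As drawn, from left to right, this step is a [3,3]-sigmatropic rearrangement of an allylic cyanate or thiocyanate to an isocyanate or isothiocyanate.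

From the structures alone, the tertiary carbon-sulfur bond at C1 would be expected to be weak. The forecaster reasoned that the new trisubstituted alkene should be more stable than the disubstituted alkene it replaces. Loss of conjugation between the old alkene and the fluorophenyl ring was expected to count against the product. The forecaster judged that the carbon-nitrogen bond would be stronger than the carbon-sulfur bond, and it argued that the isothiocyanate would be a good sink. The forecaster concluded that the product should lie below the reactant. For the barrier, the aryl group on C2 was expected to delocalise partial positive or radical character at that terminus. The forecaster thought that the tertiary centre at C1 would make the breaking bond easy to stretch, while it reasoned that the weakly nucleophilic nitrile nitrogen would hold the barrier up.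

Here the level is ωB97M-V/def2-TZVP//B3LYP-D3(BJ)/def2-SVP in the gas phase, energies are told in electronic energy and a barrier is measured from the reactant at its lowest located minimum, save where something else is named. The saddle point stands at a barrier that comes to 23.3 kcal/mol in electronic energy above the reactant at its lowest located minimum at ωB97M-V/def2-TZVP//B3LYP-D3(BJ)/def2-SVP in the gas phase. The blind forecast of 22.0 kcal/mol for the barrier in electronic energy above the reactant at its lowest located minimum at ωB97M-V/def2-TZVP//B3LYP-D3(BJ)/def2-SVP in the gas phase turned out 1.3 kcal/mol too low, which counts as a hit.

The minimum at the reactant end of the path offers a second starting point, and from it the calculation gives a barrier that comes to 23.3 kcal/mol in electronic energy above the minimum at the reactant end of the path at ωB97M-V/def2-TZVP//B3LYP-D3(BJ)/def2-SVP in the gas phase.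

The next question is what other levels give for the same saddle point. On the geometries optimised at B3LYP-D3(BJ)/def2-SVP, the saddle point's and those of the minima on both sides, the barrier in electronic energy above the reactant at its lowest located minimum in the gas phase comes to 14.2 kcal/mol at B3LYP-D3(BJ)/def2-SVP, 22.2 kcal/mol at M06-2X/6-31G(d), 21.6 kcal/mol at ωB97X-D/def2-SVP, 22.0 kcal/mol at ωB97X-D/def2-TZVP and 23.3 kcal/mol at ωB97M-V/def2-TZVP. With B3LYP-D3(BJ)/def2-SVP as the reference, M06-2X/6-31G(d)//B3LYP-D3(BJ)/def2-SVP gives a barrier, counted from the reactant at its lowest located minimum, that is 8.0 kcal/mol higher, in electronic energy in the gas phase. Likewise, with B3LYP-D3(BJ)/def2-SVP as the reference, ωB97X-D/def2-SVP//B3LYP-D3(BJ)/def2-SVP gives a barrier, counted from the reactant at its lowest located minimum, that is 7.4 kcal/mol higher, in electronic energy in the gas phase, and with B3LYP-D3(BJ)/def2-SVP as the reference, ωB97X-D/def2-TZVP//B3LYP-D3(BJ)/def2-SVP gives a barrier, counted from the reactant at its lowest located minimum, that is 7.8 kcal/mol higher, in electronic energy in the gas phase.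

Solvent models come last. Going from the gas phase to a conductor-like polarizable continuum model of acetonitrile at B3LYP-D3(BJ)/def2-SVP, in electronic energy, lowers the barrier, counted from the reactant at its lowest located minimum, by 1.6 kcal/mol, and going from the gas phase to the SMD (solvation model based on density) continuum model of acetonitrile at B3LYP-D3(BJ)/def2-SVP, in electronic energy, lowers the barrier, counted from the reactant at its lowest located minimum, by 2.6 kcal/mol. Going from the gas phase to a conductor-like polarizable continuum model of toluene at B3LYP-D3(BJ)/def2-SVP, in electronic energy, moves the barrier, counted from the reactant at its lowest located minimum, by 0.8 kcal/mol: the two values count as about the same. Next, going from the gas phase to the SMD (solvation model based on density) continuum model of toluene at B3LYP-D3(BJ)/def2-SVP, in electronic energy, lowers the barrier, counted from the reactant at its lowest located minimum, by 1.5 kcal/mol.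

The step leads to the isothiocyanate. The path closes with a reaction energy of -1.7 kcal/mol in electronic energy between the minima at the two ends of the path at ωB97M-V/def2-TZVP//B3LYP-D3(BJ)/def2-SVP in the gas phase. Beside it stands a reaction energy of -1.7 kcal/mol in electronic energy between the reactant and the product, each at its lowest located minimum at ωB97M-V/def2-TZVP//B3LYP-D3(BJ)/def2-SVP in the gas phase. The geometry level gives a reaction energy of -7.7 kcal/mol in electronic energy between the minima at the two ends of the path at B3LYP-D3(BJ)/def2-SVP in the gas phase. The blind forecast of -10.0 kcal/mol for the reaction energy in electronic energy between the reactant and the product, each at its lowest located minimum at ωB97M-V/def2-TZVP//B3LYP-D3(BJ)/def2-SVP in the gas phase turned out 8.3 kcal/mol too low.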